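In which of its two orientations does `COC[C:4]#[N+:9][S-:7]` add across the triple bond of `FC(F)(F)[C:1]#[CH:8]`, and how high is the barrier of each?

Start with the structures as drawn. In `COC[C:4]#[N+:9][S-:7]`, C4 bears the methoxymethyl group and is joined by a triple bond to N9, and N9 carries S7 as the terminal atom. N9 has a formal positive charge and S7 a formal negative charge. The two ends of this chain, C4 and S7, are the atoms that take up new bonds. In `[CH:8]#[C:1]C(F)(F)F`, the triple bond joins C1, which bears the trifluoromethyl group, to C8, which bears a hydrogen. Each end of the chain can go to either alkyne carbon, so two products are possible. Either product is a five-membered ring in which nitrogen and sulfur are neighbours.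

On the path called substituted carbon at sulfur, C4-C8 and S7-C1 form, and the trifluoromethyl group ends up on the ring carbon bonded to sulfur: `COC[C:4]#[N+:9][S-:7].FC(F)(F)[C:1]#[CH:8]>>COC[c:4]1[n:9][s:7][c:1](C(F)(F)F)[cH:8]1`. On the path called substituted carbon at carbon, C4-C1 and S7-C8 form, and the trifluoromethyl group ends up on the ring carbon bonded to C4, which bears the methoxymethyl group: `COC[C:4]#[N+:9][S-:7].FC(F)(F)[C:1]#[CH:8]>>COC[c:4]1[n:9][s:7][cH:8][c:1]1C(F)(F)F`.

The forecaster reasoned that the occupied orbital of the sulfur-bearing molecule would be concentrated on S7. It reasoned that the trifluoromethyl group would leave the empty orbital of the alkyne largest at C8. The forecaster expected that matching large with large would put S7 on C8 and C4 on C1. It judged that the trifluoromethyl and methoxymethyl groups would come next to each other on that path, and that the flexible chain could turn away. The forecaster expected that the electronic preference would outweigh this and that the substituted carbon at carbon path would have the lower barrier.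

Throughout, barriers are counted from the separated molecules; unless something else is named they are given in electronic energy, in the gas phase, at ωB97M-V/def2-TZVP//B3LYP-D3(BJ)/def2-SVP. The blind forecast that the substituted carbon at carbon path would have the lower barrier does not hold: the barrier in electronic energy above the separated molecules at ωB97M-V/def2-TZVP//B3LYP-D3(BJ)/def2-SVP in the gas phase on the substituted carbon at sulfur path, 5.4 kcal/mol, and that on the substituted carbon at carbon path, 5.1 kcal/mol, are about the same.

Now the transition states, path by path. For how far the bonds have changed, bond orders are Wiberg bond orders in the IAO basis, at B3LYP-D3(BJ)/def2-SVP. The optimised structure on the substituted carbon at sulfur path shows lengths of 2.30 Å for C4-C8 and 2.79 Å for S7-C1 at the transition state of the substituted carbon at sulfur path. This saddle point has a synchronicity of 0.97 at the transition state of the substituted carbon at sulfur path, and at the transition state of the substituted carbon at sulfur path, C4-C8 and S7-C1 are about equally far along.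

Turning to the substituted carbon at carbon path, the saddle point shows lengths of 2.38 Å for C4-C1 and 2.69 Å for S7-C8 at the transition state of the substituted carbon at carbon path. It has a synchronicity of 0.92 at the transition state of the substituted carbon at carbon path, and at the transition state of the substituted carbon at carbon path, S7-C8 and C4-C1 are about equally far along.

How far have the forming bonds come on the two paths? The transition state is early in both paths, and the mean share of their change in bond order that the two forming bonds have made at the transition state of the substituted carbon at sulfur path, 16%, and that at the transition state of the substituted carbon at carbon path, 18%, are about the same.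

Placing the two barriers beside each other, the barrier in electronic energy above the separated molecules at ωB97M-V/def2-TZVP//B3LYP-D3(BJ)/def2-SVP in the gas phase of the substituted carbon at carbon path and that of the substituted carbon at sulfur path lie 0.3 kcal/mol apart, which counts as about the same. The substituted carbon at carbon path and the substituted carbon at sulfur path lie too close to name a winner.

For the two products, the reaction energy in electronic energy between the separate, relaxed molecules of the two sides at ωB97M-V/def2-TZVP//B3LYP-D3(BJ)/def2-SVP in the gas phase on the substituted carbon at carbon path, -95.0 kcal/mol, is lower than that on the substituted carbon at sulfur path, -93.0 kcal/mol. Finally, the barrier in electronic energy above the separated molecules at B3LYP-D3(BJ)/def2-SVP in the gas phase on the substituted carbon at sulfur path, 1.0 kcal/mol, and that on the substituted carbon at carbon path, 0.4 kcal/mol, are about the same.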